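Notes to self, rival paths. One starting structure, `C1COC(/[CH:2]=[CH:1]\[CH2:9][O:5][CH:6]=[CH2:3])O1`, and two ways out of it, chair and boat. The bonds that change are the same on both paths; what differs is the shape of the transition state. The product is drawn as `[CH2:9]=[CH:1][C@@H:2]([CH2:3][CH:6]=[O:5])C1OCCO1` on the chair path, `[CH2:9]=[CH:1][C@H:2]([CH2:3][CH:6]=[O:5])C1OCCO1` on the boat path. Those two drawings are mirror images, and the configuration shown at C2 is arbitrary: each path gives both enantiomers equally.

Reading the reactant atom by atom: C1 and C2 share a double bond, and C2 carries the five-membered ring with its two oxygens. C1 is joined to the methylene carbon C9, C9 to O5, O5 to C6, and C6 shares a double bond with the end carbon C3. The chair version of the change is `C1COC(/[CH:2]=[CH:1]\[CH2:9][O:5][CH:6]=[CH2:3])O1>>C1COC([C@H:2]([CH2:3][CH:6]=[O:5])[CH:1]=[CH2:9])O1`. C3-C2 forms and O5-C9 breaks. C6-O5 rises to a double bond, which gives the aldehyde group, and C9-C1 rises to a double bond as well. C3-C6 and C1-C2 each drop to a single bond. In the product, C2 holds the five-membered ring, the vinyl group of C1 and C9, and the chain through C3 to the aldehyde. The reacting atoms C2, C1, C9, O5, C6 and C3 form a ring of six atoms at the transition state, on both paths.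

A note for all talk of bond change below: the bond orders are of Wiberg's kind, in the IAO basis, at B3LYP-D3(BJ)/def2-SVP. Questions to carry along: how far have the forming and the breaking bond come on each path? Which of the two has moved further? How high is each barrier? What about the two transition states goes with the gap between them?

Chair path. The optimised saddle point shows lengths of 2.35 Å for C3-C2 and 1.90 Å for O5-C9 at the chair transition state, with a synchronicity of 0.75 at the chair transition state. On average the two forming and breaking bonds stand at 41% of their change in bond order at the chair transition state. Comparing the breaking bond with the forming bond, at the chair transition state, O5-C9 is further along than C3-C2.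

Boat path, same six atoms in the other shape. Here the saddle point has lengths of 2.45 Å for C3-C2 and 1.97 Å for O5-C9 at the boat transition state, with a synchronicity of 0.65 at the boat transition state. On average the two forming and breaking bonds stand at 43% of their change in bond order at the boat transition state. The same comparison on this path: at the boat transition state, O5-C9 is further along than C3-C2.

Now the energies. Unless something else is named, an energy here is an electronic energy at ωB97M-V/def2-TZVP on geometries from B3LYP-D3(BJ)/def2-SVP in the gas phase, and a barrier is counted from the reactant at its lowest located minimum. Setting the two paths side by side, going from the chair path to the boat path raises the barrier in electronic energy above the reactant at its lowest located minimum at ωB97M-V/def2-TZVP//B3LYP-D3(BJ)/def2-SVP in the gas phase by 6.0 kcal/mol, from 32.9 kcal/mol to 38.9 kcal/mol. The chair path is favoured over the boat path, of the paths computed. Beside that, the barrier in electronic energy above the reactant at its lowest located minimum at B3LYP-D3(BJ)/def2-SVP in the gas phase on the boat path, 33.4 kcal/mol, is higher than that on the chair path, 28.5 kcal/mol. On the product side, the reaction energy in electronic energy between the separate, relaxed molecules of the two sides at ωB97M-V/def2-TZVP//B3LYP-D3(BJ)/def2-SVP in the gas phase on the chair path, -21.8 kcal/mol, and that on the boat path, -21.8 kcal/mol, are about the same.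

What differs between the two saddle points? Start with the share of the change already made: the mean share of their change in bond order that the two forming and breaking bonds have made at the chair transition state, 41%, and that at the boat transition state, 43%, are about the same. Next, how evenly the bond changes run: the synchronicity at the boat transition state, 0.65, is smaller than that at the chair transition state, 0.75. Then the breaking bond: O5-C9 at the chair transition state, 1.90 Å, is shorter than that bond at the boat transition state, 1.97 Å. Then the forming bond: C3-C2 at the chair transition state, 2.35 Å, is shorter than that bond at the boat transition state, 2.45 Å.

Does the C3-C2 distance at the transition state go along with the barrier?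

In this pair the lower barrier in electronic energy above the reactant at its lowest located minimum at ωB97M-V/def2-TZVP//B3LYP-D3(BJ)/def2-SVP in the gas phase goes with the shorter C3-C2 distance at the transition state.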